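The two reactions are `CS(=O)(=O)[CH-:3][S@@+:2](C)[CH2:6][CH:7]=[CH2:5]>>CS(=O)(=O)[C@@H:3]([CH2:5][CH:7]=[CH2:6])[S:2]C` and `C[S@@+:2]([CH2:6][CH:7]=[CH2:5])[CH-:3][N+:9](=O)[O-]>>C[S:2][C@H:3]([CH2:5][CH:7]=[CH2:6])[N+:9](=O)[O-]`. The pair shown is made of two reactions of a single class: each time, from left to right as drawn, a [2,3]-sigmatropic rearrangement of an allylic sulfonium or ammonium ylide.

A single group separates the two structures: the methylsulfonyl member has a methylsulfonyl group at the position where the nitro member has a nitro group. The left-hand side of each reaction is a sulfonium ylide. Its S2 carries a formal positive charge and bears a methyl group, C3 and an allyl chain attached through C6, in which C7 and C5 are doubly bonded. C3 carries a formal negative charge, one hydrogen and the varied group. The right-hand side of each reaction is a neutral sulfide, with no formal charge on S2 or C3, and the allyl chain is now attached to C3 through C5. The same bond changes apply to both members. C5-C3 is the new bond, present only on the right-hand side. C6-S2 breaks, and it is absent from the right-hand side. C7-C6 rises to a double bond, and C5-C7 drops to a single bond. The varied group stands on C3 on both sides, directly on an atom whose bonds change. It is attached there through its sulfur atom in the methylsulfonyl member and through N9 in the nitro member.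

A difference of 1.0 kcal/mol or less is too close to call; above that, the lower reaction energy is the more negative or less positive one; structures are not part of the comparison: reactants and products are the gas-phase ones in both media; the reaction energies compared are electronic ones, from the single level B3LYP-D3(BJ)/def2-SVP; right-hand side less left-hand side, taken between the reactant and the product, each at its lowest located minimum: that is either member's reaction energy. Taken in the gas phase, the reaction energy is -42.8 kcal/mol in the methylsulfonyl member's case and -43.0 kcal/mol in the nitro member's, 0.2 kcal/mol from each other: no lower member is named. The reaction energies in a conductor-like polarizable continuum model of toluene are -41.9 kcal/mol (the methylsulfonyl member) and -39.1 kcal/mol (the nitro member); the methylsulfonyl member's reaction energy is the lower of the two, by 2.8 kcal/mol. Run the nitro member's reaction forwards and the methylsulfonyl member's backwards, on paper: the energy of that exchange is the nitro member's reaction energy less the methylsulfonyl member's. Putting the conductor-like model of toluene in place of the gas phase shifts the methylsulfonyl member's reaction energy by +0.9 kcal/mol and the nitro member's by +3.9 kcal/mol; that takes the difference from -0.2 kcal/mol to +2.8 kcal/mol: a change of 3.0 kcal/mol. For this class the count runs over 32 pairs, which draw on 41 reactions: a pair's difference changes by a median of 0.3 kcal/mol, against 0.7 kcal/mol for a reaction energy alone, both as sizes; in eight pairs out of ten the change is 1.4 kcal/mol or less; ranking is possible in the gas phase for 12 pairs: in the conductor-like model of toluene the ranking comes out the same in 12, opposite in none, too close to call in none; this pair is one of the pairs counted for the class. If a pair is a new one of this class, estimate the difference in the conductor-like model of toluene by the one in the gas phase; eight times out of ten the two lie within 1.4 kcal/mol; the lower member stays the lower in 12 of 12 pairs that can be ranked; a difference changes by 0.3 kcal/mol in the median, a reaction energy on its own shifts by 0.7 kcal/mol: at least twice as much; agreement between the two settings is counted; the accuracy of the continuum model is a separate matter. This pair's own difference changes by 3.0 kcal/mol between the two settings, outside the rule's 1.4 kcal/mol; no ranking can be given in the gas phase; in the conductor-like model of toluene the methylsulfonyl member is the lower.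

How often such an estimate holds was counted on some computed cases of the class; for further cases it may hold less often.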